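How far along its path does the saddle point of this step lie, and does this step go with its class?

Let us take it slowly and begin with the drawing: `CCOC[CH:8]=[O+:2][BH3-:3]>>CCOC[CH2:8][O:2][BH2:3]`. Look at the reacting atoms one at a time. C8 carries one hydrogen and one methylene group, and that methylene group bears an ethoxy group through its oxygen, so the ether oxygen stands one carbon away from C8. O2 is joined to C8 by a double bond and to B3 by a single bond, and it carries a formal positive charge. B3 carries three hydrogens, H3 among them, and a formal negative charge. B3 bears no carbon group at all: its neighbours are O2 and those three hydrogens.

As drawn, from left to right, this step is a hydride shift from boron to carbon in the Lewis adduct of a borane and a carbonyl compound.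

Now follow the atoms across the arrow. The H3-C8 bond forms, and the B3-H3 bond breaks. C8-O2 drops to a single bond. B3 and C8 are both attached to O2, so H3 passes between two neighbours of the same oxygen.

Count the neighbours on the right-hand side to check this. C8 now has four: O2, the methylene group, its original hydrogen and the former H3. B3 now has three: O2 and its two remaining hydrogens. O2 still has two neighbours, C8 and B3, and the drawing joins O2 to B3 on both sides of the arrow. Both formal charges are gone, and the product is drawn as a neutral molecule. The ethoxy group and the methylene group appear unchanged on the right, and no bond of theirs is among those that change.

That is everything the drawing can tell you. It shows the two ends of the step and which atoms are involved, but it says nothing about the point between them. So what remains are the questions you asked: how far have H3-C8 and B3-H3 come at the saddle point, and where does that place this step among the others of its class?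

A bond's progress is the share made of its change in Wiberg bond order from end to end of the path; the energies, electronic, in the gas phase, at B3LYP-D3(BJ)/def2-SVP, count from the minimum at the reactant end of the path. The barrier comes to 14.2 kcal/mol, the reaction energy to -39.2 kcal/mol. The saddle point in numbers: H3-C8 2.09 Å (bond order 0.06) and B3-H3 1.24 Å (bond order 0.87). 7%: so far, on the mean, the two forming and breaking bonds have come at the saddle point; over 180 steps of the class, computed alike, the median is 11%, and the middle eight tenths run from 4% to 14%: this step lies inside that span. Up to a reaction energy of -37.6 kcal/mol, their median, these steps make up the more downhill half, with saddle points at a median of 12%; the other half at 9%: 3 points apart, the more downhill half the further along, but step by step the tie is weak (a correlation of -0.23 between reaction energy and progress; short of -0.50): in this class the two halves do not part clearly; this step is of the more downhill half. Beside two other classes computed alike, from the most downhill on, each with its median reaction energy and the median of how far the bonds have come at its saddle points: this step's own class, 180 steps: -37.6 kcal/mol, 11%; 97 steps of the kind a [3,3]-sigmatropic rearrangement of an allylic imidate to an amide (the Overman type): -19.2 kcal/mol, 45%; 81 steps of the kind a four-centre beta-elimination of a 2-substituted ethylsilane: -6.6 kcal/mol, 54%. In this step's class the bonds have come within 7 points of the class's median in eight of ten or more of the steps: so much to allow for on a next step of the class.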